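Seeing `CC(=O)Oc1cccc(-[c:3]2[n:6][s:8][c:4](=O)[o:1]2)c1>>CC(=O)Oc1cccc([C:3]#[N+:6][S-:8])c1.O=[C:4]=[O:1]`, the forecaster thought that a five-membered ring would fall apart here and that no new bond would be needed to pay for it.

The step drawn here, read from left to right, is a loss of carbon dioxide from a 1,3,4-oxathiazol-2-one to a nitrile sulfide.

Before anything is estimated, the drawing has to be read with care. C3 carries the aryl ring, and that ring bears an ester group meta to C3. Inside the five-membered ring, C3 is bonded to N6 and O1, S8 joins N6 to C4, and C4 bears a carbonyl oxygen besides O1. Two bonds break: C3-O1 and S8-C4. On the right of the arrow C3-N6 is drawn as a triple bond, with N6 positive and S8 negative, and C4-O1 rises to a double bond in carbon dioxide.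

What has to be known first is the price of the step. The forecaster reasoned that the whole barrier would be paid by stretching two single bonds while the remaining atoms reorganize. It judged the nitrile sulfide to be a high-energy, weakly bound species. From this the forecaster inferred a firm figure for the barrier.

The next unknown is how the stretch would be shared between the two bonds. The forecaster argued that S8-C4 was the weaker, longer bond and that sulfur would tolerate a developing negative charge well. It expected that bond to be stretched considerably further than C3-O1. The forecaster reasoned that the aryl ring could support positive character at C3 only modestly, since the ester group was not directly conjugated with C3. C3-O1 was expected to be only moderately elongated.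

One unknown remains: where on the path would the saddle point lie? The forecaster pictured both bonds as substantially but incompletely broken, with the fragments still bent toward each other. It concluded that the transition state would sit midway along the path.

Each of these questions now goes to the calculation. Every energy needs its conditions stated, and here the level is ωB97M-V/def2-TZVP//B3LYP-D3(BJ)/def2-SVP in the gas phase and the energies are given in electronic energy, unless something else is named; a barrier is counted from the minimum at the reactant end of the path.

What separates the two ends of the path? The calculation arrives at a reaction energy of 17.5 kcal/mol in electronic energy between the minima at the two ends of the path at ωB97M-V/def2-TZVP//B3LYP-D3(BJ)/def2-SVP in the gas phase.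

How high is the climb to the saddle point? The barrier in electronic energy above the minimum at the reactant end of the path in the gas phase, always with the saddle point and the minima on both sides as optimised at B3LYP-D3(BJ)/def2-SVP, comes to 34.0 kcal/mol at B3LYP-D3(BJ)/def2-SVP, 34.6 kcal/mol at B3LYP/6-31G(d), 33.4 kcal/mol at B3LYP-D3(BJ)/def2-TZVP, 40.5 kcal/mol at M06-2X/def2-TZVP and 41.6 kcal/mol at ωB97M-V/def2-TZVP. The blind forecast of 33.0 kcal/mol for the barrier in electronic energy above the minimum at the reactant end of the path at ωB97M-V/def2-TZVP//B3LYP-D3(BJ)/def2-SVP in the gas phase was 8.6 kcal/mol too low.

Now the geometry, one ring bond at a time. The optimised structures have a C3-O1 distance of 1.37 Å at the reactant end of the path and a C3-O1 distance of 2.05 Å at the transition state. The forecast of 1.85 Å for C3-O1 was 0.20 Å too short.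

The sulfur-carbon bond needs the same two figures. It starts from an S8-C4 distance of 1.79 Å at the reactant end of the path and reaches an S8-C4 distance of 2.20 Å at the transition state. The forecast of 2.25 Å for S8-C4 was 0.05 Å too long, which counts as a hit. The guess that S8-C4 would be stretched considerably further than C3-O1 does not hold: C3-O1 has lengthened more.

A distance alone leaves a further question open: how much of each bond is still there? To answer it, a measure of bonding has to be defined, and the bond orders are of Wiberg's kind, in the IAO basis and the charges are IAO charges, at B3LYP-D3(BJ)/def2-SVP. The saddle point carries C3-O1 with a bond order of 0.27 at the transition state and S8-C4 with a bond order of 0.52. Two of the ring bonds that stay in the fragments stand at C3-N6 with a bond order of 2.22 and C4-O1 with a bond order of 1.55.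

What happens to the charge on the two ring atoms that leave in the carbon dioxide? The calculation assigns a charge of 0.37 e on C4 at the reactant end of the path, set beside a charge of 0.52 e on C4 at the transition state. For the oxygen atom the pair is a charge of -0.30 e on O1 at the reactant end of the path and a charge of -0.43 e on O1 at the transition state.

That leaves the position of the saddle point, and for this each bond's progress has to be stated. C3-O1 stands at 74% of its change in bond order, and S8-C4 stands at 50% of its change in bond order. On average the two breaking bonds stand at 62% of their change in bond order. The blind forecast that the transition state would be central does not hold: the saddle point is late.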